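Exam question: in the step `Cl[C:6]1=[CH:8]CC[CH:7]=[CH:9]1.N#C[C:3]#[C:1]C#N>>N#C[C:3]1=[C:1](C#N)[C@@H:7]2CC[C@H:8]1[C:6](Cl)=[CH:9]2`, which bonds change between the labelled atoms, and what barrier does the calculation give for it?

As drawn, a chlorine atom sits on C6, right next to the diene end C8, and a cyano group sits on each of the alkyne carbons C3 and C1. The step drawn here, read from left to right, is a Diels-Alder reaction with an alkyne as the dienophile.

The diene is `Cl[C:6]1=[CH:8]CC[CH:7]=[CH:9]1`, a six-membered ring. Its double bonds are C8-C6 and C9-C7, and the single bond C6-C9 joins them. Two methylene groups complete the ring and link C8 to C7. C8, C7 and C9 each bear one hydrogen atom, while C6 bears the chlorine atom and no hydrogen. The diene ends C8 and C7 are therefore the carbons that take up the alkyne.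

The alkyne is `N#C[C:3]#[C:1]C#N`, whose triple bond is C3-C1. Neither of its reacting carbons bears a hydrogen atom.

Two bonds form in the same step: C8-C3 and C7-C1. C8-C6 drops to a single bond, C9-C7 drops to a single bond, and C6-C9 rises to a double bond. C3-C1 drops to a double bond.

The product `N#C[C:3]1=[C:1](C#N)[C@H:7]2[CH:9]=[C:6](Cl)[C@@H:8]1CC2` is bicyclic, with a new six-membered ring through C8, C3, C1, C7, C9 and C6. C7 and C8 are now bridgehead carbons, each bearing one hydrogen atom. Three bridges link them: the two methylene groups, the double bond C3-C1 with its two cyano groups, and the double bond C6-C9 with the chlorine atom on C6.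

Counted from the separated molecules: electronic energies, gas phase, geometries from B3LYP-D3(BJ)/def2-SVP throughout. Between B3LYP-D3(BJ)/def2-SVP and ωB97M-V/def2-TZVP this step's barrier moves by +5.3 kcal/mol: from 9.5 kcal/mol to 14.8 kcal/mol. The class's own record, 78 steps computed alike: a median move of +5.5 kcal/mol, eight of ten from +3.9 kcal/mol to +7.8 kcal/mol: this step lies inside that span. Add the class's median to a barrier at B3LYP-D3(BJ)/def2-SVP: in eight of ten or more of these steps the sum lay within 2.3 kcal/mol of the barrier at ωB97M-V/def2-TZVP; on a next step of the class allow for as much. Held against this step: the sum, 15.0 kcal/mol, lies 0.2 kcal/mol from the barrier at ωB97M-V/def2-TZVP, 14.8 kcal/mol: inside the allowance.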